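The azide `[N-:1]=[N+:4]=[N:8]c1ccc(C(F)(F)F)cc1` carries its three nitrogens on a benzene ring that bears a trifluoromethyl group at the opposite position; N8 is the nitrogen bonded to the ring, N4 the middle one, N1 the free end. The alkene `[CH2:2]=[CH:6]C(=O)NC` has an unsubstituted methylene end, C2, and a carbon, C6, that bears the N-methyl amide group. In the product `CNC(=O)[C@@H:6]1[CH2:2][N:8](c2ccc(C(F)(F)F)cc2)[N:4]=[N:1]1` N8-C2 forms and N1-C6 forms. The reacting atoms make a ring of five at the transition state, and the path treated is the one with the amide carbonyl group s-cis to the reacting C2-C6 double bond.

From the structures alone, the forecaster reasoned that the trifluoromethyl group would make the azide a somewhat poorer nucleophile, and that this should raise the barrier. The forecaster judged the secondary amide to be an activator of middling strength for the alkene. It reasoned that the azide would have to give up the stabilisation of its linear form, and that the alkene would give up its conjugation with the carbonyl group. The forecaster expected the reaction energy to be strongly negative, since it thought that two new sigma bonds would replace two pi bonds.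

On conventions, what follows is electronic energy at ωB97M-V/def2-TZVP on geometries from B3LYP-D3(BJ)/def2-SVP in the gas phase wherever nothing else is named, with each barrier counted from the separated molecules. For the climb to the saddle point the calculation gives a 16.1 kcal/mol barrier in electronic energy above the separated molecules at ωB97M-V/def2-TZVP//B3LYP-D3(BJ)/def2-SVP in the gas phase. The blind forecast of 23.0 kcal/mol for the barrier in electronic energy above the separated molecules at ωB97M-V/def2-TZVP//B3LYP-D3(BJ)/def2-SVP in the gas phase was 6.9 kcal/mol too high. Across the whole step there is a reaction energy in electronic energy between the separate, relaxed molecules of the two sides at ωB97M-V/def2-TZVP//B3LYP-D3(BJ)/def2-SVP in the gas phase that comes to -33.6 kcal/mol. On that quantity, the blind forecast of -31.0 kcal/mol for the reaction energy in electronic energy between the separate, relaxed molecules of the two sides at ωB97M-V/def2-TZVP//B3LYP-D3(BJ)/def2-SVP in the gas phase was 2.6 kcal/mol too high.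

The same saddle point can be quoted in other kinds of energy. As a start, going from electronic energy to electronic energy with zero-point energy at B3LYP-D3(BJ)/def2-SVP in the gas phase raises the barrier, counted from the separated molecules, by 1.1 kcal/mol. The enthalpy of activation is the difference in heat content between the transition state and its reference, made up of the electronic energy, the zero-point energy and the thermal terms. In this case going from electronic energy to enthalpy at B3LYP-D3(BJ)/def2-SVP in the gas phase moves the barrier, counted from the separated molecules, by 0.6 kcal/mol, which counts as about the same. The free energy is another matter: going from electronic energy to free energy (harmonic, 1 atm) at B3LYP-D3(BJ)/def2-SVP in the gas phase raises the barrier, counted from the separated molecules, by 13.6 kcal/mol. With the low modes treated after Grimme, one obtains a 31.2 kcal/mol barrier in free energy (low modes after Grimme, 1 atm) above the separated molecules at ωB97M-V/def2-TZVP//B3LYP-D3(BJ)/def2-SVP in the gas phase. A change of standard state leaves a 29.3 kcal/mol barrier in free energy (low modes after Grimme, 1 M) above the separated molecules at ωB97M-V/def2-TZVP//B3LYP-D3(BJ)/def2-SVP in the gas phase.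

There remains the starting point of the count. The two partners form a complex ahead of the saddle point, and from it the calculation finds a 22.6 kcal/mol barrier in electronic energy above the complex of the two partners at ωB97M-V/def2-TZVP//B3LYP-D3(BJ)/def2-SVP in the gas phase. At the level of the geometries, counted from the complex of the two partners the barrier in electronic energy at B3LYP-D3(BJ)/def2-SVP in the gas phase is 9.0 kcal/mol higher than counted from the separated molecules. Keep basis-set superposition in mind: with a double-zeta basis, partners that sit close use each other's basis functions, so the complex and the saddle point both come out a few kcal/mol too low relative to the separated molecules.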